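Let us start where the forecaster started, with nothing but the drawings on the board. To the forecaster the first thought was a four-centre exchange, and it reasoned that a ring of four reacting atoms would force poor orbital overlap. The forecaster argued that the bond from nitrogen to the vinyl carbon would carry some double-bond character from its conjugation with the vinyl group, so that it should resist cleavage. The forecaster judged the acid proton to be a spectator, so that nothing would ease the departure of the fragments. From this the forecaster concluded that the barrier would be high, of the kind it expected for four-centre metatheses.

On the geometry, the forecaster reasoned that the nitrogen would be a good nucleophile and the carbonyl carbon an electrophile, so that the new bond from nitrogen to that carbon should be fairly short at the saddle point. The forecaster thought that the oxygen would commit only as the old nitrogen-carbon bond lengthened, so that the new carbon-oxygen contact should still be quite long. The forecaster pictured one new bond largely made, the other partly made and the old bond partly broken, and it reasoned that the saddle point would be central.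

Now we draw the thing properly. We give the molecules their names: partner A is `[O:4]=[CH:6]O`, which bears O4 and C6, and partner B is `C=[CH:7][NH:3]C`, which bears N3 and C7. The whole step reads `O[CH:6]=[O:4].C=[CH:7][NH:3]C>>C=[CH:7][O:4][CH:6](O)[NH:3]C`. From the drawing we read three events. N3-C6 forms. C7-O4 forms. N3-C7 breaks. The product `C=[CH:7][O:4][CH:6](O)[NH:3]C` keeps the vinyl group and the hydroxyl group of the acid, and the nitrogen now sits on the former carbonyl carbon. The reacting atoms N3, C6, O4 and C7 close a ring of four atoms at the transition state.

We begin with the geometry of that ring. The optimised saddle point has N3-C6 at 1.53 Å at the transition state, on the way to N3-C6 at 1.42 Å at the product end of the path. On this distance, the blind forecast of 1.70 Å for N3-C6 at the transition state is 0.17 Å longer than the calculated value. We move across the ring to the oxygen, where we find C7-O4 at 1.73 Å, against C7-O4 at 1.36 Å at the product end of the path. The blind forecast of 2.05 Å for C7-O4 at the transition state is 0.32 Å longer than the calculated value. Another side of the ring is the old bond, which starts with N3-C7 at 1.37 Å at the reactant end of the path and stands with N3-C7 at 1.71 Å at the transition state.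

What moves at the top of the path? The saddle point carries a single imaginary frequency of 618i cm-1. Within that motion, of the stretching of the three forming and breaking bonds in the imaginary mode, C7-O4 makes up 52%, and of the stretching of the three forming and breaking bonds in the imaginary mode, N3-C7 makes up 43%. For the nitrogen's new bond, of the stretching of the three forming and breaking bonds in the imaginary mode, N3-C6 makes up 5%.

Next we ask what it costs, and for that we need a convention: what follows is electronic energy at ωB97M-V/def2-TZVP on geometries from B3LYP-D3(BJ)/def2-SVP in the gas phase wherever nothing else is named, with each barrier counted from the complex of the two partners. We can split the climb between the two molecules, and the calculation says that the 36.2 kcal/mol of electronic energy to distort partner A, the 44.8 kcal/mol of electronic energy to distort partner B and the electronic interaction energy of -22.4 kcal/mol between them add up to the barrier of 58.6 kcal/mol in electronic energy above the separated molecules at B3LYP-D3(BJ)/def2-SVP in the gas phase. Counted from the complex, the climb comes out as a 67.0 kcal/mol barrier in electronic energy above the complex of the two partners at ωB97M-V/def2-TZVP//B3LYP-D3(BJ)/def2-SVP in the gas phase. Set against that number, the blind forecast of 42.0 kcal/mol for the barrier in electronic energy above the complex of the two partners at ωB97M-V/def2-TZVP//B3LYP-D3(BJ)/def2-SVP in the gas phase lies 25.0 kcal/mol under the calculated value. Beyond the saddle point the path ends with a 15.3 kcal/mol reaction energy in electronic energy between the minima at the two ends of the path at ωB97M-V/def2-TZVP//B3LYP-D3(BJ)/def2-SVP in the gas phase.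

The last question on the board is where along the path this saddle point lies, and we answer it in bond orders. A word on terms: by bond order is meant the Wiberg bond order in the IAO basis, by charge the IAO charge, at B3LYP-D3(BJ)/def2-SVP. Bond by bond, N3-C6 has covered 79% of the way to its product bond order at the transition state, and C7-O4 has covered 52% of the way to its product bond order. For the bond that is being given up, N3-C7 has covered 47% of the way to its product bond order. Over the ring as a whole, on average the three forming and breaking bonds stand at 59% of their change in bond order. As to the position, the blind forecast that the transition state would be central holds: this is a central transition state.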